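Which bonds have to be made and broken in `C[C:5]1=[CH:10][CH2:3][S:8](=O)(=O)[CH2:1][CH:6]=[CH:4]1>>C/[C:5]([CH:10]=[CH2:3])=[CH:4]/[CH:6]=[CH2:1].O=[S:8]=O`? C3-S8 and C1-S8 break, and both belong to the one sulfur atom, S8, which leaves with its two oxygens. Between atoms that start apart, no new bond forms. The reactant is a seven-membered ring of six carbons and S8, with the methyl group on C5. Losing S8 leaves an open chain of six carbons with C3 at one end and C1 at the other. Along that chain the drawing demands a new pattern: C3-C10 rises to a double bond, C5-C4 rises to a double bond and C6-C1 rises to a double bond; C10-C5 drops to a single bond and C4-C6 drops to a single bond.

As drawn, from left to right, this step is a cheletropic loss of sulfur dioxide from a 2,7-dihydrothiepine 1,1-dioxide to a hexa-1,3,5-triene whose middle double bond is cis along the chain.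

Where do the structures come from? The saddle point and the minima on both sides were optimised at B3LYP-D3(BJ)/def2-SVP, and each other level named here is a single point on those geometries. That leaves two questions open. How high is the barrier at each level? And what separates each of the other levels from the level of the geometry?

Take the geometry's own level to begin with. Barriers are counted from the reactant at its lowest located minimum; unless something else is named they are given in electronic energy, in the gas phase, at B3LYP-D3(BJ)/def2-SVP. Breaking C3-S8 and C1-S8 here costs a 21.3 kcal/mol barrier in electronic energy above the reactant at its lowest located minimum at B3LYP-D3(BJ)/def2-SVP in the gas phase.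

What do the single points give for the same saddle point? The first of them comes to a 33.5 kcal/mol barrier in electronic energy above the reactant at its lowest located minimum at M06-2X/6-31G(d)//B3LYP-D3(BJ)/def2-SVP in the gas phase. The remaining two levels share one functional and differ in basis set. With the first of this pair, the step costs a 32.5 kcal/mol barrier in electronic energy above the reactant at its lowest located minimum at ωB97X-D/6-311+G(d,p)//B3LYP-D3(BJ)/def2-SVP in the gas phase. With the second, the calculation arrives at a 37.0 kcal/mol barrier in electronic energy above the reactant at its lowest located minimum at ωB97X-D/def2-TZVP//B3LYP-D3(BJ)/def2-SVP in the gas phase.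

How do the two sides of the reaction stand to each other, with the ring on one side and the triene and sulfur dioxide on the other? The geometry's own level gives a reaction energy of 12.1 kcal/mol in electronic energy between the separate, relaxed molecules of the two sides at B3LYP-D3(BJ)/def2-SVP in the gas phase. The first single point gives a reaction energy of 20.2 kcal/mol in electronic energy between the separate, relaxed molecules of the two sides at M06-2X/6-31G(d)//B3LYP-D3(BJ)/def2-SVP in the gas phase. Next in the same order stands a reaction energy of 16.2 kcal/mol in electronic energy between the separate, relaxed molecules of the two sides at ωB97X-D/6-311+G(d,p)//B3LYP-D3(BJ)/def2-SVP in the gas phase, and the last of the levels gives a reaction energy of 20.1 kcal/mol in electronic energy between the separate, relaxed molecules of the two sides at ωB97X-D/def2-TZVP//B3LYP-D3(BJ)/def2-SVP in the gas phase.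

That settles the barriers and the reaction energies level by level, and the second question remains: what lies between the barrier at the geometry's own level and the barrier at each of the others? Taking the levels in the same order, in electronic energy in the gas phase, the change from B3LYP-D3(BJ)/def2-SVP to M06-2X/6-31G(d)//B3LYP-D3(BJ)/def2-SVP raises the barrier, counted from the reactant at its lowest located minimum, by 12.2 kcal/mol. For the next level, in electronic energy in the gas phase, the change from B3LYP-D3(BJ)/def2-SVP to ωB97X-D/6-311+G(d,p)//B3LYP-D3(BJ)/def2-SVP raises the barrier, counted from the reactant at its lowest located minimum, by 11.2 kcal/mol. For the last, in electronic energy in the gas phase, the change from B3LYP-D3(BJ)/def2-SVP to ωB97X-D/def2-TZVP//B3LYP-D3(BJ)/def2-SVP raises the barrier, counted from the reactant at its lowest located minimum, by 15.7 kcal/mol.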